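Let us put the step on the board: `n1c2ncn[c:5]([Cl:4])c2n(c1)Cc1ccc(F)cc1.c1cc[n-:8]c1>>n1(cnc2ncn[c:5](-[n:8]3cccc3)c21)Cc1ccc(F)cc1.[Cl-:4]`.

The forecaster thought first that C5 should be strongly activated. It reasoned that two ring nitrogens could take up the negative charge as the ring is attacked. It thought that the fused imidazole should add some further electron demand. The forecaster judged the pyrrolide a fairly weak nucleophile and chloride a good leaving group. It thought that the fluorobenzyl group should hinder the flat pyrrolide and raise the barrier slightly. The forecaster reasoned that the bound partners would form a well-stabilised arrangement from which charge would have to localise. The forecaster concluded with one figure for the barrier. It expected C5-Cl4 to be moderately stretched at the saddle point. It reasoned that C5-N8 would be long there compared with its final length.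

Now we go back to the board and read what is drawn. The substrate carries a fluorobenzyl group on an imidazole nitrogen, and the pyrrolide carries its negative charge on N8. Between the two sides, C5-N8 forms and C5-Cl4 breaks, and chloride leaves.

In kind, the step is an attack by an anion on a halogen-bearing aromatic carbon.

The source of both energies and geometries is OrbMol v2, a neural network potential.

For what comes next, the scale is gas-phase free energy (298 K, 1 atm, low modes after Grimme), from the two partners' complex, except where stated.

How high is the climb? The computation gives a barrier of 10.9 kcal/mol; the blind forecast of 10.0 kcal/mol for the barrier turned out 0.9 kcal/mol too low. The barrier is that of one starting conformer.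

Across the whole step we have a reaction energy of -33.9 kcal/mol, from one end of the path to the other, the products lying together as one complex.

Now we turn to the two bonds themselves. The charges and the Wiberg bond orders stem from GFN2-xTB.

How far have they changed? We find C5-N8 with a bond order of 0.36 at the transition state beside C5-Cl4 with a bond order of 0.87.

The bond that forms comes up now. On the board goes C5-N8 measuring 1.41 Å at the end of the path. Beside it we write C5-N8 measuring 2.05 Å at the saddle; the forecast of 1.88 Å for C5-N8 lay 0.17 Å too short.

That leaves the bond that breaks. Here we write down C5-Cl4 measuring 1.73 Å at the start of the path. Next to it stands C5-Cl4 measuring 1.79 Å at the saddle; the guess of 2.00 Å for C5-Cl4 lay 0.21 Å too long. The potential approximates ωB97M-V in def2-TZVPD. To agree with DFT on like steps, the energy of the saddle point was lowered by three tenths of a kcal/mol.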